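The reactant end of the path holds `C[C:3](=[S:9])[O:1][c:2]1ccc(-c2ccccn2)cc1`. Here C3 has three partners: the carbon of a methyl group, S9 by a double bond and O1 by a single bond. O1 links C3 to C2, a carbon of a six-membered benzene ring. On the ring atom opposite C2 sits a second six-membered ring, a pyridine, joined through the carbon next to its nitrogen. S9 has C3 as its sole bonded neighbour. The chain S9, C3, O1, C2 runs through four atoms, with S9 at one end and C2 at the other.

The product end holds `C[C:3]([S:9][c:2]1ccc(-c2ccccn2)cc1)=[O:1]`. There S9 stands between C3 and C2, and O1 is bonded to C3 alone. The methyl group and both rings are drawn alike on the two sides. As drawn, from left to right, this step is a 1,3 shift of an aryl group from oxygen to sulfur in O-aryl thiono compounds.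

In the drawing, C2-S9 forms and C2-O1 breaks. O1-C3 rises to a double bond, and C3-S9 drops to a single bond. C2 is the atom where the two drawn changes meet: it gives up O1 and takes on S9.

Energies and bond orders come in from here on. The level is B3LYP-D3(BJ)/def2-SVP in the gas phase, the energies are given in electronic energy and a barrier is counted from the minimum at the reactant end of the path, unless something else is named. The bond orders are of Wiberg's kind, in the IAO basis. The atoms to watch are C2, S9 and O1. Where do S9 and O1 stand relative to C2 on the way to the transition state? In the calculation, at 27% of the stretch of the path in which the bonds change, the electronic energy at B3LYP-D3(BJ)/def2-SVP in the gas phase is 32.4 kcal/mol above the minimum at the reactant end of the path, with C2-S9 at 2.41 Å (bond order 0.23), C2-O1 at 1.64 Å (0.74).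

How high is the barrier of this step? The calculation gives the step a 41.2 kcal/mol barrier at B3LYP-D3(BJ)/def2-SVP in the gas phase, in electronic energy, above the minimum at the reactant end of the path. Beside it stands a 43.5 kcal/mol barrier at ωB97M-V/def2-TZVP//B3LYP-D3(BJ)/def2-SVP in the gas phase, in electronic energy, above the minimum at the reactant end of the path.

Where does the transition state lie? 49% of the stretch of the path in which the bonds change lies before the transition state.

How far has the bond change gone at the transition state? At the transition state the two forming and breaking bonds stand, on average, at 54% of their change in bond order; under 40% counts as early and over 60% as late, so it is central; the per cent of the stretch measures something else, the place on the way. The path runs in one stage.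

Further along the path, where do S9 and O1 stand relative to C2? Along the computed path, at 96% of the stretch of the path in which the bonds change, the electronic energy at B3LYP-D3(BJ)/def2-SVP in the gas phase is 14.4 kcal/mol above the minimum at the reactant end of the path, with C2-S9 at 1.98 Å (bond order 0.94), C2-O1 at 2.27 Å (0.04). At 96% of that stretch the path is not yet at its end: the energy there lies 25.3 kcal/mol above the minimum at the product end of the path. The step comes out with a reaction energy of -10.9 kcal/mol at B3LYP-D3(BJ)/def2-SVP in the gas phase, in electronic energy, between the minima at the two ends of the path.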